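A: Look at `n1c(n2c(=O)n(C[CH:5]=[CH2:7])ncc2c1C)Cc1ccccc1.[C:9](c1ccc(F)cc1)#[N+:4][O-:2]>>Cc1c2cnn(c(=O)n2c(n1)Cc1ccccc1)C[C@@H:5]1[CH2:7][C:9](c2ccc(cc2)F)=[N:4][O:2]1`. The forecaster reasoned that C9 would attack the terminal C7 and that O2 would close onto C5 in one step. The forecaster was given the structures, the changing bonds, the method and the questions, and no number.

B: What did it make of the substituents?

A: The forecaster judged that the alkene would be essentially unactivated, with the methylene group separating it from the ring nitrogen. It argued that the two effects of the para fluorine should nearly cancel.

B: And how did it reach a barrier?

A: The forecaster assumed an intrinsic barrier for such a pair, since a nitrile oxide should be a high-energy dipole that bends readily. It reasoned that the fused heterocycle and the fluorophenyl ring should attract each other at the saddle point through dispersion and dipole contacts. It argued that this attraction should lower the value in the gas phase, with no entropy penalty counted.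

B: What geometry did it picture?

A: The forecaster reasoned that a strongly exothermic reaction should have an early transition state with both forming bonds long. It expected the two bonds to differ. It reasoned that C7-C9 should be the shorter one, because C7 would be unhindered and C9 would carry the larger orbital coefficient. It expected C5-O2 to be the longer one, because C5 would carry the substituent and oxygen would bond at a longer range.

B: Now the calculation.

A: The drawing shows a cycloaddition of a nitrile oxide to a terminal alkene. Behind both energies and geometries stands a neural network potential named OrbMol v2. The potential mimics ωB97M-V/def2-TZVPD. Geometries and energies both carry a correction from a small network taught on related steps at the potential's target DFT level. The scale is gas-phase electronic energy, from the isolated molecules.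

B: How high is the climb?

A: The computation shows a 7.0 kcal/mol barrier. The blind forecast of 8.0 kcal/mol for the barrier proved 1.0 kcal/mol too high. The path was traced from one starting conformer.

B: And the energy of the whole step?

A: The step has an energy change of -52.9 kcal/mol between the separate, relaxed molecules of both sides.

B: What do the bonds look like at the transition state?

A: GFN2-xTB yielded charges and Wiberg bond orders. The two new bonds show a C7-C9 bond order of 0.27 at the saddle point and a C5-O2 bond order of 0.19.

B: And the bonds of the reactants that lose order?

A: Those three come out as a C7-C5 bond order of 1.68 in the transition structure, a C9-N4 bond order of 2.07 and an N4-O2 bond order of 1.38.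

B: Has charge moved between the two molecules?

A: The substrate has given up electron density at the saddle point, and the fluorophenyl nitrile oxide has taken up electron density at the transition state.

B: What are the two new bonds like in the product?

A: The computed structure shows C7-C9 of length 1.51 Å in the path's last minimum and C5-O2 measuring 1.44 Å at the path's product end.

B: And at the saddle point?

A: There the carbon-carbon contact shows C7-C9 measuring 2.14 Å at the saddle. The guess of 2.24 Å for C7-C9 proved 0.10 Å too long. Next comes the carbon-oxygen contact, with C5-O2 measuring 2.28 Å in the transition state. The forecast of 2.40 Å for C5-O2 was 0.12 Å too long.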